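What could the forecaster see, and what could it not? It had the drawn structures, the list of bonds that change, the level and the medium, and it had no number from the calculation. The reaction is `C[C:5]1([NH2:4])[CH2:3][CH2:7]1>>[H]/[N:4]=[C:5](\C)[CH:3]=[CH2:7].[H][H]`. On the left stands a three-membered carbon ring of C3, C5 and C7, and C5 carries a methyl group and the amino group. H4 is bonded to N4 and H3 to C3. On the right stand a chain with two double bonds and one molecule of dihydrogen. H4-H3 forms; C3-H3, C5-C7 and N4-H4 break; C3-C7 rises to a double bond, and so does C5-N4. The reacting loop runs through H4, N4, C5, C7, C3 and H3 and back to H4, six atoms in all.

What has to be known, then? A barrier, the stretch of the reacting bonds and the look of the transition state. The forecaster reasoned that dihydrogen would leave in one concerted cyclic event while the ring opened. It reasoned that two hydrogens on nonadjacent atoms would have to approach each other while three sigma bonds loosened at once, and that this would push the barrier up. It expected the opening ring and the conjugation of the two new double bonds to pull the barrier back down. The forecaster thought the methyl group on C5 would lend the new double bond at that carbon some support. It also reasoned that the lone pair on N4 would give no help in breaking N4-H4. The forecaster concluded that these effects would balance at one definite figure for the barrier. It reasoned that the energy won by opening the ring would roughly offset the cost of expelling dihydrogen, and that the transition state would therefore be central. The forecaster pictured H4-H3 as still stretched past its length in free dihydrogen, and it pictured N4-H4 as stretched past its normal length.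

Where do the two hydrogens stand? The finished molecule is the yardstick, with H4-H3 at 0.76 Å at the product end of the path. The optimised structure of the saddle region has H4-H3 at 1.16 Å at the transition state. The forecast of 1.02 Å for H4-H3 came out 0.14 Å too short.

And the bond that gives up H4? The calculation starts from N4-H4 at 1.02 Å at the reactant end of the path and arrives at N4-H4 at 1.22 Å at the transition state. The forecast of 1.35 Å for N4-H4 came out 0.13 Å too long.

What of the two remaining bonds that break? The starting values are C3-H3 at 1.09 Å at the reactant end of the path and C5-C7 at 1.52 Å. These become C3-H3 at 1.55 Å at the transition state and C5-C7 at 2.40 Å.

Now the cost of reaching that geometry. Heights need a common footing: the level is M06-2X/def2-TZVP//B3LYP-D3(BJ)/def2-SVP in the gas phase and the energies are given in electronic energy, unless something else is named; a barrier is counted from the minimum at the reactant end of the path. The barrier in electronic energy above the minimum at the reactant end of the path in the gas phase, always with the saddle point and the minima on both sides as optimised at B3LYP-D3(BJ)/def2-SVP, comes to 74.1 kcal/mol at B3LYP-D3(BJ)/def2-SVP, 83.6 kcal/mol at ωB97M-V/def2-TZVP and 85.5 kcal/mol at M06-2X/def2-TZVP. The blind forecast of 58.0 kcal/mol for the barrier in electronic energy above the minimum at the reactant end of the path at M06-2X/def2-TZVP//B3LYP-D3(BJ)/def2-SVP in the gas phase came out 27.5 kcal/mol too low.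

Lengths leave one question open, the look of the transition state, and another measure is needed. The bond orders are of Wiberg's kind, in the IAO basis and the charges are IAO charges, at B3LYP-D3(BJ)/def2-SVP. What do the two hydrogens carry? They start out as H3 with a charge of 0.13 e at the reactant end of the path and H4 with a charge of 0.23 e. The saddle point then shows H3 with a charge of -0.17 e at the transition state and H4 with a charge of 0.18 e.

How far has each of the four bonds come? H4-H3 stands at 31% of its change in bond order, and N4-H4 stands at 43% of its change in bond order. C3-H3 stands at 56% of its change in bond order, and C5-C7 stands at 85% of its change in bond order. In raw bond orders, the bond order of C5-C7 at the transition state, 0.15, is smaller than that of C3-H3, 0.42. Along the path C5-C7 changes before C3-H3. The two bonds that end up double show a bond order of 1.51 for C3-C7 at the transition state and a bond order of 1.67 for C5-N4. Along the path the bonds change in one stage. For the whole set, the four forming and breaking bonds have made 54% of their change in bond order on average at the transition state, with a synchronicity of 0.79 at the transition state. The blind forecast that the transition state would be central holds: the transition state is central.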